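Let us write the step on the board, labels and all: `c1cc2c(CO[C@@H](CN2S(=O)(=O)c2ccccc2[N+](=O)[O-])n2cnc3c2[c:4]([Cl:6])nc(Cl)n3)cc1.[NH:5]1CCCC1>>c1ccc([N+]([O-])=O)c(S(=O)(N2C[C@@H](n3c4[c:4](nc(nc4nc3)Cl)[NH+:5]3CCCC3)OCc3ccccc32)=O)c1.[Cl-:6]`. The forecaster reasoned that C4 should be strongly activated by the two ring nitrogens, the other chlorine and the fused imidazole ring. As drawn, the step is an attack of a neutral amine at a chlorine-bearing heteroaryl carbon. We read two changes off the drawing: C4-N5 forms and C4-Cl6 breaks.

We stay with the forecaster for a while. The forecaster argued that a neutral amine and a neutral heteroarene must build a charge-separated structure. Positive charge would sit on the nitrogen, and negative charge would spread into the ring or build on the departing chlorine. Nothing in the gas phase would stabilize that separation, and the forecaster judged this to be the main difficulty. On the other side, a secondary amine should be a good nucleophile. The forecaster reasoned that the amine hydrogen could lean toward the departing chlorine or the adjacent ring nitrogen, and that this would give some internal stabilization. Attraction between the two molecules on contact should also offset part of the intrinsic barrier. The forecaster inferred a value for the barrier from these opposing arguments.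

For the transition state, the forecaster reasoned that C4 must pyramidalize substantially before chloride can depart. C4-N5 should therefore be well developed and short, though longer than a finished bond. C4-Cl6 should be clearly stretched, with the departure of chloride substantial but incomplete in the gas phase.

With those guesses on the board, we turn to the calculation. Both geometries and energies are those of the neural network potential OrbMol v2. The measure is gas-phase electronic energy, from the separate molecules.

How high is the step? The calculation arrives at a 5.1 kcal/mol barrier. The blind forecast of 20.0 kcal/mol for the barrier lies 14.9 kcal/mol over the calculated value. The path began from one initial conformer.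

Next comes the geometry. GFN2-xTB gave charges and Wiberg bond orders.

How long is the forming bond at the transition state? The optimised structure there has C4-N5 at 1.85 Å at the saddle point. The forecast of 1.72 Å for C4-N5 is 0.13 Å shorter than the calculated value. That structure also has a bond order of 0.46 for C4-N5. In the product we read C4-N5 at 1.45 Å in the path's last minimum.

Now we look at the bond to chlorine. In the reactant we read C4-Cl6 at 1.73 Å at the start of the path. At the transition state we find a bond order of 0.85 for C4-Cl6 in the transition state, alongside C4-Cl6 at 1.83 Å in the transition structure. The forecast of 2.15 Å for C4-Cl6 is 0.32 Å longer than the calculated value. The potential approximates ωB97M-V with def2-TZVPD. To match DFT on similar steps, the energy of the saddle point was lowered by three tenths of a kcal/mol.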